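I start from the drawing of the chloro member: `Cl[c:7]1o[cH:3][cH:9][cH:5]1.Clc1ccccc1[CH:2]=[O:8]>>Clc1ccccc1[C@H:2]1[C@@:7]2(Cl)O[C@H:3]([CH:9]=[CH:5]2)[O:8]1`. The five-membered ring is `Cl[c:7]1[cH:5][cH:9][cH:3]o1`, and the chlorine sits directly on C7. C7 is a reacting atom. C3, the other carbon next to the ring oxygen, is a reacting atom too, and it carries a hydrogen. The partner is `[O:8]=[CH:2]c1ccccc1Cl`. Its C2 is the aldehyde carbon, doubly bonded to O8. C2 also carries the chlorophenyl ring, with a chlorine on the ring carbon beside the point of attachment.

What has to happen? Two bonds form: C7-C2 and C3-O8. C2-O8 drops to a single bond. C7-C5 drops to a single bond. C9-C3 drops to a single bond. C5-C9 rises to a double bond. That gives `Clc1ccccc1[C@@H]1O[C@H]2C=C[C@]1(Cl)O2`. At the transition state the reacting atoms form a ring of six atoms, in all five members.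

Now the members. Only the group on C7 changes. The aldehyde stays the same in all five, and C3 keeps its hydrogen. I sort them by the atom that joins the group to C7. Chloro and bromo, `Brc1ccco1`, put a halogen there. Methoxy, `COc1ccco1`, puts an oxygen there. Methylthio, `CSc1ccco1`, puts a sulfur there. Each of those two atoms carries a methyl group. Ethyl, `CCc1ccco1`, puts a carbon there.

Two things are open. How high is each barrier? And which other quantity moves with it from member to member?

Energies now. The setting, unless another is named: electronic energy, ωB97M-V/def2-TZVP//B3LYP-D3(BJ)/def2-SVP, the gas phase, with a barrier measured from the separated molecules. I set the chloro and methylthio members side by side: the barrier in electronic energy above the separated molecules at ωB97M-V/def2-TZVP//B3LYP-D3(BJ)/def2-SVP in the gas phase for the methylthio member, 24.7 kcal/mol, is higher than that for the chloro member, 23.4 kcal/mol. Then bromo beside methoxy: the barrier in electronic energy above the separated molecules at ωB97M-V/def2-TZVP//B3LYP-D3(BJ)/def2-SVP in the gas phase for the bromo member, 23.3 kcal/mol, and that for the methoxy member, 23.8 kcal/mol, are about the same. That leaves ethyl: the lowest barrier in electronic energy above the separated molecules at ωB97M-V/def2-TZVP//B3LYP-D3(BJ)/def2-SVP in the gas phase in the series is 22.2 kcal/mol, for the ethyl member. The five span a range of 2.5 kcal/mol between the lowest and the highest value of the barrier in electronic energy above the separated molecules at ωB97M-V/def2-TZVP//B3LYP-D3(BJ)/def2-SVP in the gas phase in the series.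

Next I turn to the two new bonds. The bond orders are of Wiberg's kind, in the IAO basis, at B3LYP-D3(BJ)/def2-SVP. Where on the path does the saddle point stand? The transition state is central in all five members. I take the new bonds one at a time, with ethyl as my starting case. C7-C2 has covered 59% of the way to its product bond order at the transition state of the ethyl member, and C3-O8 has covered 51% of the way to its product bond order. The two halogen members come next. At the transition state of the chloro member, C7-C2 and C3-O8 are about equally far along, and C7-C2 and C3-O8 are about equally far along at the transition state of the bromo member. Then the pair with sulfur or oxygen on the reacting carbon. At the transition state of the methylthio member, C3-O8 and C7-C2 are about equally far along, and at the transition state of the methoxy member, C3-O8 and C7-C2 are about equally far along.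

One distance remains for me to read. The optimised structures have C3-O8 at 1.87 Å at the transition state of the ethyl member, C3-O8 at 1.85 Å at the transition state of the chloro member and C3-O8 at 1.84 Å at the transition state of the bromo member. The remaining two have C3-O8 at 1.82 Å at the transition state of the methoxy member and C3-O8 at 1.78 Å at the transition state of the methylthio member. Does the C3-O8 distance at the transition state go along with the barrier here?

Among the five members, in every pair that differs in both, the lower barrier in electronic energy above the separated molecules at ωB97M-V/def2-TZVP//B3LYP-D3(BJ)/def2-SVP in the gas phase goes with the longer C3-O8 distance at the transition state; in two further pairs the barrier differs though that distance does not.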